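`C[B:4](C)[CH2:1]/[CH:9]=[CH:2]\c1cccc(F)c1`

The boron B4 carries two methyl groups and sits on the methylene end C1 of a three-carbon chain. The middle carbon C9 bears one hydrogen, and the far end C2 bears the fluorophenyl ring, with the fluorine meta to the chain. C9 and C2 share the double bond. The step on the page is `C[B:4](C)[CH2:1]/[CH:9]=[CH:2]\c1cccc(F)c1>>C[B:4](C)[C@@H:2](c1cccc(F)c1)[CH:9]=[CH2:1]`. As drawn, from left to right, this step is a 1,3-borotropic shift of an allylboron compound. B4-C2 forms and B4-C1 breaks. In the drawing, C9-C2 drops to a single bond and C1-C9 rises to a double bond. On the right of the arrow, C2 carries boron, the ring, one hydrogen and a vinyl group made up of C9 and C1. Boron has three carbon neighbours on both sides of the arrow.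

The forecaster reasoned that boron would stay on the allyl unit all the way, and it expected one smooth stage with no intermediate. The forecaster argued that the ring would lose its conjugation with the double bond, and it expected the step to be uphill. An uphill step should push the transition state toward the product side and make it late. The forecaster judged that the ring would guard C2, and it expected B4-C1 to stretch before B4-C2 tightened. The forecaster reasoned that the ring would spread a partial positive charge on the allyl ends, and it expected that to ease the barrier, but it probably mistook the sign of the charge, since carbons bound to boron are usually partly negative.

Now the path. Energies are given in electronic energy at B3LYP-D3(BJ)/def2-SVP in the gas phase, unless something else is named, and a barrier is counted from the minimum at the reactant end of the path. By bond order is meant the Wiberg bond order in the IAO basis. Look at B4 with C2 and C1: 24% into the stretch of the path in which the bonds change, the electronic energy at B3LYP-D3(BJ)/def2-SVP in the gas phase stands at 9.9 kcal/mol above the minimum at the reactant end of the path; B4-C2 is 2.38 Å long (bond order 0.22), B4-C1 is 1.63 Å long (0.85).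

Where does the transition state lie? The transition state comes at 56% of the stretch of the path in which the bonds change. The blind forecast that the transition state would be late does not hold: judged by how far the bond changes have come at the transition state, 53% on average (under 40% early, over 60% late), the transition state is central; the per cent of the stretch says where it lies on the way, which is another measure.

Which of the two boron bonds goes first? The blind forecast that B4-C1 would change before B4-C2 along the path has the numbers leaning against it: they put B4-C2 ahead, though not by enough on every measure for a firm call. Bond by bond, B4-C2 is half changed at 49% of the stretch of the path in which the bonds change, and B4-C1 is half changed at 58% of that stretch. On the shape of the path, the blind forecast that the path would run in one stage holds: along the path the bonds change in one stage.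

How high is the pass? The calculation reaches a barrier of 12.9 kcal/mol in electronic energy above the minimum at the reactant end of the path at ωB97M-V/def2-TZVP//B3LYP-D3(BJ)/def2-SVP in the gas phase. The path's own energies give a barrier of 16.0 kcal/mol in electronic energy above the minimum at the reactant end of the path at B3LYP-D3(BJ)/def2-SVP in the gas phase. The blind forecast of 13.0 kcal/mol for the barrier in electronic energy above the minimum at the reactant end of the path at B3LYP-D3(BJ)/def2-SVP in the gas phase came out 3.0 kcal/mol too low.

Look again at C2 and C1 around boron: 75% into the stretch of the path in which the bonds change, the electronic energy at B3LYP-D3(BJ)/def2-SVP in the gas phase stands at 13.4 kcal/mol above the minimum at the reactant end of the path; B4-C2 is 1.67 Å long (bond order 0.77), B4-C1 is 2.18 Å long (0.31). At 75% of that stretch the path is not yet at its end: the energy there lies 8.8 kcal/mol above the minimum at the product end of the path. The calculation gives a reaction energy of 4.6 kcal/mol in electronic energy between the minima at the two ends of the path at B3LYP-D3(BJ)/def2-SVP in the gas phase.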